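In `CO[C:9]1=[C:7](c2ccccn2)[CH2:5][N:6]=[N:8][CH2:4]1>>CO[C:9]([C:7](c1ccccn1)=[CH2:5])=[CH2:4].[N:6]#[N:8]`, two bonds have to break, C5-N6 and C4-N8, and each of them joins a ring carbon to a ring nitrogen. The ring as drawn has six atoms: C9, C7, C5, N6, N8 and C4. C9 carries the methoxy group, C7 carries the pyridine ring, and C7-C9 is the one carbon-carbon double bond of the ring. N6 and N8 leave as dinitrogen, and N8-N6 rises to a triple bond. In the same step C5-C7 rises to a double bond, C9-C4 rises to a double bond, and C7-C9 drops to a single bond.

The step drawn here, read from left to right, is a retro-Diels-Alder loss of dinitrogen from a 3,6-dihydropyridazine to a diene.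

Two questions are open. How high is the saddle point of this step? And how far does that number differ from one level to another?

The saddle point and the minima on both sides were optimised at B3LYP-D3(BJ)/def2-SVP in the gas phase. Every other level here is a single point on those geometries. Energies are given in electronic energy at B3LYP-D3(BJ)/def2-SVP in the gas phase, unless something else is named, and a barrier is counted from the reactant at its lowest located minimum.

The first level to take keeps the basis set of the optimisation and changes the functional: B3LYP/def2-SVP. Going from B3LYP-D3(BJ)/def2-SVP to B3LYP/def2-SVP//B3LYP-D3(BJ)/def2-SVP, in electronic energy in the gas phase, moves the barrier, counted from the reactant at its lowest located minimum, by 0.3 kcal/mol, which counts as about the same. The second level keeps the functional of the optimisation and changes the basis set: B3LYP-D3(BJ)/6-31G(d). Going from B3LYP-D3(BJ)/def2-SVP to B3LYP-D3(BJ)/6-31G(d)//B3LYP-D3(BJ)/def2-SVP, in electronic energy in the gas phase, moves the barrier, counted from the reactant at its lowest located minimum, by 0.6 kcal/mol, which counts as about the same.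

Now the barriers themselves, with the geometry's own level at the head and the other two in the same order. On the geometries optimised at B3LYP-D3(BJ)/def2-SVP, the saddle point's and those of the minima on both sides, the barrier in electronic energy above the reactant at its lowest located minimum in the gas phase comes to 10.5 kcal/mol at B3LYP-D3(BJ)/def2-SVP, 10.9 kcal/mol at B3LYP/def2-SVP and 9.9 kcal/mol at B3LYP-D3(BJ)/6-31G(d).

What remains is the energy of the whole step, from the ring to the diene and dinitrogen, taken at the same three levels. At the head stands a -30.1 kcal/mol reaction energy in electronic energy between the separate, relaxed molecules of the two sides at B3LYP-D3(BJ)/def2-SVP in the gas phase. The first of the single-point levels gives a -33.8 kcal/mol reaction energy in electronic energy between the separate, relaxed molecules of the two sides at B3LYP/def2-SVP//B3LYP-D3(BJ)/def2-SVP in the gas phase. The second of them gives a -29.1 kcal/mol reaction energy in electronic energy between the separate, relaxed molecules of the two sides at B3LYP-D3(BJ)/6-31G(d)//B3LYP-D3(BJ)/def2-SVP in the gas phase. Outside that comparison, ωB97M-V/def2-TZVP, which benchmarks usually find more accurate, gives this step a reaction energy of -38.1 kcal/mol on the same geometries.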